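I look at the drawn structures. `[CH:9]#[N+:2][O-:3]` is a chain of three atoms. C9 carries one hydrogen at one end, O3 carries the negative charge at the other, and N2 stands between them with the positive charge. `CC(=O)O[CH:5]=[C:7](C)C` is the partner. Its double bond runs from C5 to C7. C5 bears the acetoxy group and one hydrogen. C7 bears two methyl groups.

The fork is a matter of orientation. The two ends of the chain must reach the two ends of the double bond, and there are two ways to do that. I take the methyl-bearing carbon at oxygen path: C9-C5 forms and O3-C7 forms. That gives `CC(=O)O[C@H:5]1[CH:9]=[N:2][O:3][C:7]1(C)C`. Then I take the methyl-bearing carbon at carbon path: C9-C7 forms and O3-C5 forms. That gives `CC(=O)O[C@H:5]1[O:3][N:2]=[CH:9][C:7]1(C)C`. Either way C5-C7 drops to a single bond and C9-N2 drops to a double bond. Each product holds a ring of five atoms.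

What should decide between the two? The forecaster reasoned that the acetoxy oxygen would feed electron density toward C7. That push should steer C9, the electrophilic end of the chain, onto C7. The forecaster judged that push to be weak since the oxygen lone pair would drain into the carbonyl. The forecaster reasoned that C7 with its two methyl groups would be a poor site for C9 and its hydrogen. It reasoned that O3 would be small enough to reach C7 with ease, and that C9 would find the open C5. The forecaster thought that the methyl groups would count for more than the acetoxy push. The forecaster expected that the methyl-bearing carbon at oxygen path would have the lower barrier. The forecaster guessed a size for the gap as well.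

The level is ωB97M-V/def2-TZVP//B3LYP-D3(BJ)/def2-SVP in the gas phase and the energies are given in electronic energy, unless something else is named; a barrier is counted from the separated molecules. The blind forecast that the methyl-bearing carbon at oxygen path would have the lower barrier holds: the barrier in electronic energy above the separated molecules at ωB97M-V/def2-TZVP//B3LYP-D3(BJ)/def2-SVP in the gas phase on the methyl-bearing carbon at carbon path, 17.5 kcal/mol, is higher than that on the methyl-bearing carbon at oxygen path, 15.0 kcal/mol. On the size of the gap, the blind forecast of 2.0 kcal/mol for the gap by which the methyl-bearing carbon at oxygen path would lie below the other, both barriers taken in electronic energy above the separated molecules at ωB97M-V/def2-TZVP//B3LYP-D3(BJ)/def2-SVP in the gas phase, came out 0.5 kcal/mol too small, which counts as a hit.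

I settle the fork here: the methyl-bearing carbon at oxygen path is favoured over the methyl-bearing carbon at carbon path, of the paths computed. For the margin, the barrier in electronic energy above the separated molecules at ωB97M-V/def2-TZVP//B3LYP-D3(BJ)/def2-SVP in the gas phase of the methyl-bearing carbon at oxygen path lies 2.5 kcal/mol below that of the methyl-bearing carbon at carbon path.

Now I go to the saddle points. The bond orders are of Wiberg's kind, in the IAO basis, at B3LYP-D3(BJ)/def2-SVP. I read C9-C5 at 2.17 Å and O3-C7 at 2.39 Å at the transition state of the methyl-bearing carbon at oxygen path. Beside it I set C9-C7 at 2.18 Å and O3-C5 at 2.43 Å at the transition state of the methyl-bearing carbon at carbon path.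

How far along is each path at that point? The transition state is early in both paths. The two paths are about the same in the mean share of their change in bond order that the two forming bonds have made and the synchronicity, all at the transition state.

One more pair of barriers remains. The barrier in electronic energy above the separated molecules at B3LYP-D3(BJ)/def2-SVP in the gas phase on the methyl-bearing carbon at oxygen path, 10.7 kcal/mol, is lower than that on the methyl-bearing carbon at carbon path, 12.8 kcal/mol.

The products come at the end. The reaction energy in electronic energy between the separate, relaxed molecules of the two sides at ωB97M-V/def2-TZVP//B3LYP-D3(BJ)/def2-SVP in the gas phase on the methyl-bearing carbon at carbon path, -52.0 kcal/mol, is lower than that on the methyl-bearing carbon at oxygen path, -50.9 kcal/mol.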